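Which bonds have to be made and which broken, and between which labelled atoms, in the step `CO[C:3](=[O:1])[N-:9][N+:4]#[C:5]c1cc(F)cc(F)c1>>CO[c:3]1[o:1][c:5](-c2cc(F)cc(F)c2)[n:4][n:9]1`?

The step drawn here, read from left to right, is a ring closure of an N-acyl nitrile imine to a 1,3,4-oxadiazole. The ring closes through the carbonyl oxygen of the alkoxycarbonyl group on nitrogen, not through that group's alkoxy oxygen.

The one bond to be made is C5-O1. The drawing has no bond that breaks outright. The reactant is an open chain with two formal charges: N9 carries the negative one, N4 the positive one, and these two nitrogens are bonded to each other. C3 is the carbonyl carbon; it holds O1 by a double bond and also bears a methoxy group and N9. O1 is terminal in the reactant and bonded to C3 alone. C5 is triple-bonded to N4 and bears a phenyl ring with a fluorine on each of its two meta positions.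

The product is a neutral molecule built on a five-membered ring of one oxygen, two nitrogens and two carbons. Read round the ring, the atoms run O1, C3, N9, N4, C5 and back to O1. In this ring C3 bears the methoxy group and C5 the difluorophenyl ring, and O1 is bonded to both of these carbons. Written with localised bonds, C3-O1 drops to a single bond and N9-C3 rises to a double bond. C5-N4, a triple bond in the reactant, is a double bond in the product.

The geometries come from B3LYP-D3(BJ)/def2-SVP and stay the same at both levels; each reaction energy is taken between the reactant and the product, each at its lowest located minimum; all energies are electronic energies in the gas phase. This step's reaction energy is -23.2 kcal/mol at B3LYP-D3(BJ)/def2-SVP and -32.2 kcal/mol at ωB97M-V/def2-TZVP, a shift of -9.0 kcal/mol. Within the class, over 134 counted steps, the median shift is -8.9 kcal/mol, with eight of ten between -9.7 kcal/mol and -8.1 kcal/mol; this step, one of those counted, lies inside that span. On a further step of the class, its reaction energy at B3LYP-D3(BJ)/def2-SVP less 8.9 kcal/mol stands for the one at ωB97M-V/def2-TZVP; 0.8 kcal/mol is the margin, as far as that span reaches from the median; that margin is on the change of level alone. Applied to this step, the rule turns -23.2 kcal/mol into -32.1 kcal/mol (less 8.9 kcal/mol), where ωB97M-V/def2-TZVP gives -32.2 kcal/mol; the difference, 0.1 kcal/mol, is inside the margin; taken over unchanged, the value at B3LYP-D3(BJ)/def2-SVP would lie 9.0 kcal/mol from the one at ωB97M-V/def2-TZVP.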